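`CO[CH:1]=[C:7]=O.CC(Cl)=[C:4]=[O:9]`

In the same step, C1-C4 forms between the two molecules, C7-O9 forms between them as well, C1-C7 drops to a single bond, and C4-O9 drops to a single bond. The whole change is written `CO[CH:1]=[C:7]=O.CC(Cl)=[C:4]=[O:9]>>CO[C@H:1]1[C:7](=O)[O:9]/[C:4]1=C(\C)Cl`. The molecule that supplies C1 and C7 is methoxyketene, `CO[CH:1]=[C:7]=O`. Its chain of two cumulated double bonds runs from C1 through C7 to an oxygen atom. C1 carries a methoxy group and one hydrogen, and C7 is the central carbon of the ketene, with no substituent of its own. The molecule that supplies C4 and O9 is also a ketene, `CC(Cl)=[C:4]=[O:9]`. Here C4 is the central carbon and O9 the oxygen at the end of the chain. The carbon double-bonded to C4 has no label, since it is not among the atoms that gain a new bond, and it carries a methyl group and a chlorine atom. Both substituents therefore sit one atom away from C4, whereas the methoxy group sits directly on C1.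

The product is `CO[C@H:1]1[C:7](=O)[O:9]/[C:4]1=C(\C)Cl`. It contains a four-membered ring of three carbons and one oxygen. Going round this ring, C1 still bears its methoxy group and its hydrogen and is joined to C7 and C4. C7 is now a carbonyl carbon, with the oxygen it brought as the carbonyl oxygen outside the ring. O9 is the ring oxygen and links C7 to C4, so the ring contains a cyclic ester. C4 keeps its double bond to the unlabelled carbon, which stands outside the ring as an alkylidene group and still bears the methyl group and the chlorine atom. The drawing also specifies the configuration at C1 and the arrangement about this exocyclic double bond.

A card of this reaction's class is counted over 44 reactions that we have computed ourselves, each with a path that joins its two ends; each is, as drawn, a [2+2] cycloaddition of two ketenes to a 4-alkylidene beta-lactone (the diketene type); all of them pair ketene or a monosubstituted ketene with a disubstituted ketene, and have 8 to 10 non-hydrogen atoms in all. At ωB97M-V/def2-TZVP//B3LYP-D3(BJ)/def2-SVP in the gas phase, all energies are electronic; a barrier counts from the separated molecules. On the card the middle eight tenths of the barriers run from 9.5 kcal/mol to 20.2 kcal/mol, around a median of 15.7 kcal/mol. How far such an estimate carries, the members show: left out in turn and given the median of the others, they are missed by 3.5 kcal/mol on the mean; for 43% of them the estimate lies within two kcal/mol. For this reaction the estimate, the median of the other members, is 15.9 kcal/mol. The barrier from the calculation itself is 11.3 kcal/mol. Against the card's middle eight tenths this barrier lies inside the span. At 4.6 kcal/mol too high, the estimate's miss is larger than the card's mean error of 3.5 kcal/mol. At the saddle point, C1-C4 measures 1.63 Å to 2.05 Å in eight of ten of the card's reactions, 1.91 Å by the card's estimate and 2.10 Å in the calculation; C7-O9 measures 2.18 Å to 2.51 Å in eight of ten of the card's reactions, 2.42 Å by the card's estimate and 2.31 Å in the calculation. By how far its bonds have changed, this is an early transition state.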